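What can be known before any calculation, and what cannot? The forecaster could see the structures, the bonds that change, the level, the medium and the question asked. It could see no energy, no length and no bond order. The step itself is drawn like this: `O=c1o[cH:8][c:1](C(F)(F)F)[cH:9][cH:3]1.CCOC(=O)[C:7]#[CH:4]>>CCOC(=O)[C:7]1=[CH:4][C@H:3]2C(=O)O[C@@H:8]1[C:1](C(F)(F)F)=[CH:9]2`.

The step drawn here, read from left to right, is a Diels-Alder reaction of a 2-pyrone with an alkyne.

Partner A is `O=c1[cH:3][cH:9][c:1](C(F)(F)F)[cH:8]o1`, which bears C1, C3, C8 and C9, and partner B is `[CH:4]#[C:7]C(=O)OCC`, which bears C4 and C7. Read off the drawing, partner A is a six-membered ring. C3 stands next to the carbonyl carbon, C8 is bonded to the ring oxygen, C1 carries the trifluoromethyl group, and C9 links C1 to C3. In partner B, C7 carries the ester group and C4 carries the hydrogen. Two bonds form, C3-C4 and C8-C7. The product as drawn has double bonds at C9-C1 and C4-C7, and single bonds at C3-C9 and C1-C8.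

What does a reader of these structures have to settle? There are three things: the height of the barrier, the lengths of the two forming bonds, and the place of the transition state along the path.

The forecaster reasoned that the ester group would make the alkyne a good electrophile. It reasoned that the lactone carbonyl and the trifluoromethyl group would leave the diene electron-poor as well. The forecaster judged that neither partner would be strongly activated toward the other. The forecaster assumed that the delocalization of the pyrone ring would have to be disrupted. It thought that an alkyne would be a poorer dienophile than a comparable alkene and would demand more distortion. The forecaster inferred its figure for the barrier from these points.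

For the lengths, the forecaster mistook C7 for the electron-poor end of the alkyne, which is in fact C4, the carbon farther from the ester group. It reasoned that C3 would be the more nucleophilic end of the diene and C8 the more electrophilic one. The forecaster expected the two bonds to form at different rates, with C3-C4 the shorter at the transition state and C8-C7 the longer. The forecaster concluded that the barrier and the disruption of the ring would make the transition state late.

Now each claim needs its test. Does anything stand between the two ends of the path? The path has a single stage.

Which frontier orbitals lie closest in energy? Partner A has the HOMO of partner A at -7.3 eV at B3LYP-D3(BJ)/def2-SVP and the LUMO of partner A at -2.4 eV at B3LYP-D3(BJ)/def2-SVP. Partner B has the HOMO of partner B at -7.8 eV at B3LYP-D3(BJ)/def2-SVP and the LUMO of partner B at -1.4 eV at B3LYP-D3(BJ)/def2-SVP. Across the pair, the gap from the HOMO of partner B to the LUMO of partner A at B3LYP-D3(BJ)/def2-SVP, 5.4 eV, is smaller than the gap from the HOMO of partner A to the LUMO of partner B at B3LYP-D3(BJ)/def2-SVP, 5.9 eV.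

Any height needs a stated convention: the level is ωB97M-V/def2-TZVP//B3LYP-D3(BJ)/def2-SVP in the gas phase and the energies are given in electronic energy, unless something else is named; a barrier is counted from the separated molecules.

What must each molecule pay to take on its shape at the saddle point? The electronic distortion energy of partner B at B3LYP-D3(BJ)/def2-SVP in the gas phase, 11.8 kcal/mol, is smaller than that of partner A, 19.8 kcal/mol. Set against that cost stands an electronic interaction energy of -16.9 kcal/mol between the two distorted partners at the transition state at B3LYP-D3(BJ)/def2-SVP in the gas phase.

How high, then, is the barrier? A first figure is a barrier in electronic energy above the separated molecules at B3LYP-D3(BJ)/def2-SVP in the gas phase that comes to 14.6 kcal/mol. The figure that has to be tested is a barrier in electronic energy above the separated molecules at ωB97M-V/def2-TZVP//B3LYP-D3(BJ)/def2-SVP in the gas phase that comes to 19.6 kcal/mol. The blind forecast of 27.0 kcal/mol for the barrier in electronic energy above the separated molecules at ωB97M-V/def2-TZVP//B3LYP-D3(BJ)/def2-SVP in the gas phase was 7.4 kcal/mol too high.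

And where does the path end? For the whole step the calculation has a reaction energy in electronic energy between the separate, relaxed molecules of the two sides at ωB97M-V/def2-TZVP//B3LYP-D3(BJ)/def2-SVP in the gas phase that comes to -47.0 kcal/mol.

Next come the geometries, one bond at a time. The optimised saddle point has C3-C4 measuring 2.17 Å at the transition state. The forecast of 2.15 Å for C3-C4 was 0.02 Å too short, which counts as a hit.

What of the other forming bond? The same structure shows C8-C7 measuring 2.24 Å. The forecast of 2.35 Å for C8-C7 was 0.11 Å too long, which counts as a hit.

A yardstick for these distances is needed, and the product supplies one, with C3-C4 measuring 1.52 Å at the product end of the path and C8-C7 measuring 1.52 Å.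

Distances tell only part of it, and the question of how much bonding has changed calls for a further measure: by bond order is meant the Wiberg bond order in the IAO basis, by charge the IAO charge, at B3LYP-D3(BJ)/def2-SVP. The forming bonds carry a bond order of 0.36 for C3-C4 at the transition state and a bond order of 0.31 for C8-C7. Within the ring of partner A the calculation has a bond order of 1.41 for C9-C1, a bond order of 1.39 for C3-C9 and a bond order of 1.35 for C1-C8. The alkyne bond shows a bond order of 2.42 for C4-C7.

How far have the forming bonds come? C3-C4 has covered 36% of the way to its product bond order, and C8-C7 has covered 31% of the way to its product bond order. On average the two forming bonds stand at 34% of their change in bond order, with a synchronicity of 0.92 at the transition state.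

On the place of the saddle point along the path, the blind forecast that the transition state would be late does not hold: the transition state is early.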